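Picture yourself handed the ring `C[C@H:9]1C[N:7]=[CH:4]O1` and its product `C[C:9]1=[O+][CH-:4][NH:7]C1` and nothing else. The forecaster thought of a hydrogen shift inside a five-membered ring. You can read the bare facts off the drawings yourself. H9 sits on C9, the ring carbon that carries the methyl group and is bonded to the ring oxygen. N7 is bonded to the ring methylene, and that methylene is bonded to C9. C9-H9 breaks and N7-H9 forms. In the product the oxygen is drawn with a positive formal charge and C4 with a negative one.

What route is open to the hydrogen? The forecaster pictured a four-centre arrangement of C9, the methylene carbon, N7 and H9. It reasoned that such a path would be geometrically awkward for the hydrogen. It reasoned also that the electrons would have to be pushed through two bonds. The forecaster expected a very large barrier on those grounds, and it thought that the heteroatoms would relieve it somewhat.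

How would the product end of the step weigh in? The forecaster argued that a charge-separated product with nothing around it to stabilise the charges should lie much above the neutral reactant. The forecaster inferred that the saddle point should therefore come late and look like the product. It expected the bond from carbon to hydrogen to be substantially stretched, and it expected the bond from nitrogen to hydrogen to be already fairly short. The hydrogen should then stand closer to nitrogen than to carbon.

Now you turn to the calculation, geometry to begin with. In the transition state the reacting atoms form a ring of four atoms, and the path has a single stage. The hydrogen starts from a C9-H9 distance of 1.10 Å at the reactant end of the path. At the saddle point the calculation gives lengths of 1.30 Å for N7-H9 and 1.69 Å for C9-H9 at the transition state. The shift ends with an N7-H9 distance of 1.03 Å at the product end of the path. The motion across the top is marked by a single imaginary frequency of 1508i cm-1.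

How far have the two bonds gone at that point? A word on the measure: the charges are IAO charges and the bond orders are of Wiberg's kind, in the IAO basis, at B3LYP-D3(BJ)/def2-SVP. By that measure, on average the two forming and breaking bonds stand at 60% of their change in bond order at the transition state. The calculation also gives N7-C4 with a bond order of 1.39.

Only now do you need energies, and a convention for them: what follows is electronic energy at ωB97M-V/def2-TZVP on geometries from B3LYP-D3(BJ)/def2-SVP in the gas phase wherever nothing else is named, with each barrier counted from the minimum at the reactant end of the path. The calculation gives an 83.8 kcal/mol barrier in electronic energy above the minimum at the reactant end of the path at ωB97M-V/def2-TZVP//B3LYP-D3(BJ)/def2-SVP in the gas phase. Across the whole step it gives a reaction energy of 71.0 kcal/mol in electronic energy between the minima at the two ends of the path at ωB97M-V/def2-TZVP//B3LYP-D3(BJ)/def2-SVP in the gas phase.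

You can now go through the guesses one by one. On the height of the climb, the blind forecast of 68.0 kcal/mol for the barrier in electronic energy above the minimum at the reactant end of the path at ωB97M-V/def2-TZVP//B3LYP-D3(BJ)/def2-SVP in the gas phase came out 15.8 kcal/mol too low. On where the saddle point lies along the path, the blind forecast that the transition state would be late holds: the saddle point is late. On the bond that forms, the blind forecast of 1.25 Å for N7-H9 at the transition state came out 0.05 Å too short, which counts as a hit. On the bond that breaks, the forecast of 1.45 Å for C9-H9 came out 0.24 Å too short.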